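`CC[C:5](=[O:7])[CH:1]=[C:3]=[O:9].CS(=O)(=O)/[N:2]=[CH:4]/C>>CC[C:5]1=[CH:1][C:3](=[O:9])[N:2](S(C)(=O)=O)[C@@H:4](C)[O:7]1`

`c1cc([C:5]([CH:1]=[C:3]=[O:9])=[O:7])co1.CS(=O)(=O)/[N:2]=[CH:4]/C>>CS(=O)(=O)[N:2]1[C:3](=[O:9])[CH:1]=[C:5](c2ccoc2)[O:7][C@H:4]1C`

Taken from left to right as drawn, each of the two reactions is a [4+2] cycloaddition of an alpha-oxoketene with an imine to a 2,3-dihydro-1,3-oxazin-4-one.

The single change between the two reactions is the group on C5: an ethyl group in the ethyl member, a 3-furyl group in the 3-furyl member. The left-hand side of each reaction holds two molecules. One is the alpha-oxoketene, in which C5 bears O7 as a carbonyl oxygen and is singly bonded to C1, while C1 is doubly bonded to C3 and C3 is doubly bonded to O9. The other, identical in both members, is the imine, with N2 doubly bonded to C4, a methylsulfonyl group on N2 and a methyl group on C4. The right-hand side holds one molecule, a six-membered ring running through O7, C5, C1, C3, N2 and C4. Two bonds form: O7-C4 and C3-N2. No pair of atoms bonded on the left-hand side is parted: O7-C5, C1-C3 and C4-N2 each drop to a single bond, and C5-C1 rises to a double bond. The changed group sits directly on C5 on both sides, and C5 is an atom whose bonds change. Neither new bond ends at C5; O7, next to C5, carries one of them. On the right-hand side, C3 and C4 stand two bonds from C5, and N2 stands three bonds from it.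

One definition serves both members: right-hand side less left-hand side, taken between the separate, relaxed molecules of the two sides; only the kind of energy changes; level and medium stay B3LYP-D3(BJ)/def2-SVP and the gas phase; the four numbers rest on the structures optimised at B3LYP-D3(BJ)/def2-SVP, on which the harmonic frequencies are computed at the same level; reaction energies are ranked with their signs, the more negative being the lower, and not ranked at 1.0 kcal/mol or less apart; in the free energies the temperature is 298.15 K and each molecule is an ideal gas at 1 atm; a product that is one molecule has less free motion than the two reactants had, and only the free energy counts that loss of entropy. In electronic energy, -39.4 kcal/mol is computed as the reaction energy of the ethyl member, -40.4 kcal/mol as that of the 3-furyl member; with a difference of 1.0 kcal/mol no lower member is named. In free energy the reaction energy of the ethyl member is -18.9 kcal/mol and that of the 3-furyl member -20.2 kcal/mol: the 3-furyl member is lower in reaction energy by 1.3 kcal/mol. Run the 3-furyl member's reaction forwards and the ethyl member's backwards, on paper: the energy of that exchange is the 3-furyl member's reaction energy less the ethyl member's. As the kind of energy changes, the ethyl member's reaction energy shifts by +20.5 kcal/mol, the 3-furyl member's by +20.2 kcal/mol; the difference reads -1.0 kcal/mol in electronic energy and -1.3 kcal/mol in free energy and so changes by 0.3 kcal/mol. Within the class (40 counted pairs from 35 reactions), this change of the kind of energy shifts a reaction energy by 20.2 kcal/mol and the difference within a pair by 0.4 kcal/mol, median sizes; in eight pairs out of ten the difference changes by at most 1.0 kcal/mol; a lower member is named in electronic energy in 29 pairs; in free energy that member stays lower in 26, gives way in none, and the call is too close in 3; the pairs counted for the class include this pair. In the case of one more pair from this class, no correction is applied: the difference in electronic energy is taken over in free energy, and eight times out of ten that misses by 1.0 kcal/mol or less; of the 29 ranked pairs the ranking survives in 26; one reaction energy alone shifts by 20.2 kcal/mol in the median, at least double the 0.4 kcal/mol of a difference; whether the harmonic treatment is right in itself, these counts do not say. Held against that rule, this pair's difference changes by 0.3 kcal/mol, within the rule's 1.0 kcal/mol; the call is too close in electronic energy; in free energy the lower reaction energy belongs to the 3-furyl member.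

How often such an estimate holds was counted on some computed cases of the class; for further cases it may hold less often.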